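Start with the drawing: `N#Cc1cccc([C:3]2=[C:2](C(F)(F)F)[CH2:5][N:9]=[N:8][CH2:4]2)c1>>N#Cc1cccc([C:3]([C:2](C(F)(F)F)=[CH2:5])=[CH2:4])c1.[N:9]#[N:8]`. The ring has six atoms. C3 carries the cyano-substituted aryl ring and C2 next to it carries the trifluoromethyl group. C4 sits beside C3 and C5 sits beside C2, and both are methylene carbons. Each of them is bonded to one nitrogen of the azo unit, N8 and N9. The two bonds that break are C4-N8 and C5-N9. On the right of the arrow, C4 and C5 are the two methylene ends of the diene, the aryl ring and the trifluoromethyl group stand on its inner carbons, and N8 and N9 leave as dinitrogen.

The step drawn here, read from left to right, is a retro-Diels-Alder loss of dinitrogen from a 3,6-dihydropyridazine to a diene.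

The forecaster reasoned that the electrons would move in a cycle around the ring. It expected a single transition state with no intermediate and a path in one stage. The forecaster reasoned that the new nitrogen triple bond and the conjugated diene would give the step a strong driving force, and it expected an early transition state. The forecaster judged that the barrier would be low for this type of ring, and it reasoned that the aryl and trifluoromethyl groups would help. The forecaster reasoned that stretching C4-N8 would place allylic character beside the aryl group on C3. Stretching C5-N9 would put that character beside the trifluoromethyl group on C2, and the forecaster thought this less helpful, probably mistakenly: this stretch puts the aryl group on an end of the allyl unit, where conjugation can help, whereas stretching C4-N8 leaves that group on the middle carbon. It expected C4-N8 to go first.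

Throughout, energies are given in electronic energy at B3LYP-D3(BJ)/def2-SVP in the gas phase, unless something else is named, and a barrier is counted from the minimum at the reactant end of the path. Likewise, the charges are IAO charges and the bond orders are of Wiberg's kind, in the IAO basis.

The bonds to watch are C4-N8 and C5-N9. 25% into the stretch of the path in which the bonds change, the electronic energy at B3LYP-D3(BJ)/def2-SVP in the gas phase stands at 10.0 kcal/mol above the minimum at the reactant end of the path; C5-N9 is 1.79 Å long (bond order 0.63), C4-N8 is 1.79 Å long (0.64).

Where does the transition state lie? The transition state lies at 29% of the stretch of the path in which the bonds change. The climb comes out as a barrier in electronic energy above the minimum at the reactant end of the path at B3LYP-D3(BJ)/def2-SVP in the gas phase that comes to 10.3 kcal/mol. Beside it stands a barrier in electronic energy above the minimum at the reactant end of the path at ωB97M-V/def2-TZVP//B3LYP-D3(BJ)/def2-SVP in the gas phase that comes to 12.5 kcal/mol. On the height, the blind forecast of 27.0 kcal/mol for the barrier in electronic energy above the minimum at the reactant end of the path at B3LYP-D3(BJ)/def2-SVP in the gas phase was 16.7 kcal/mol too high. The blind forecast that the transition state would be early holds: judged by how far the bond changes have come, the transition state is early.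

Do C4-N8 and C5-N9 break one after the other? The forecast that C4-N8 would change before C5-N9 along the path does not hold: along the path C4-N8 and C5-N9 change together. At the transition state, C4-N8 and C5-N9 are about equally far along. C5-N9 is half changed at 35% of the stretch of the path in which the bonds change, and C4-N8 is half changed at 35% of that stretch. As to the shape of the path, the blind forecast that the path would run in one stage holds: along the path the bonds change in one stage.

The labels to read once more are C4-N8 and C5-N9, on the far side of the top. 77% into the stretch of the path in which the bonds change, the electronic energy at B3LYP-D3(BJ)/def2-SVP in the gas phase stands at 11.8 kcal/mol below the minimum at the reactant end of the path; C5-N9 is 2.31 Å long (bond order 0.10), C4-N8 is 2.32 Å long (0.10).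

The point at 77% of that stretch is not the path's end: its energy stands 20.0 kcal/mol above the minimum at the product end of the path. For the whole step, the calculation gives a reaction energy in electronic energy between the minima at the two ends of the path at B3LYP-D3(BJ)/def2-SVP in the gas phase that comes to -31.8 kcal/mol. On the same geometries the more reliable ωB97M-V/def2-TZVP gives this step a reaction energy of -37.5 kcal/mol.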